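`C[Si](C)(C)O[C:8](=[CH2:7])[CH2:9][S@@:2](C)=[O:1]`

The bonds to ask about are C7-O1 and C9-S2, in the step drawn as `C[Si](C)(C)O[C:8](=[CH2:7])[CH2:9][S@@:2](C)=[O:1]>>C[Si](C)(C)O[C:8]([CH2:7][O:1][S:2]C)=[CH2:9]`. C7-O1 forms and C9-S2 breaks. In the same step C7-C8 and O1-S2 each drop to a single bond and C8-C9 rises to a double bond. O1 stays bonded to S2, the methyl group stays on S2, and the trimethylsilyloxy group stays on C8. As drawn, from left to right, this step is a [2,3]-sigmatropic rearrangement of an allylic sulfoxide or selenoxide (the Mislow-Evans type).

What has to be known before anyone quotes one barrier for this rearrangement? Which kind of energy is meant? From which point does the count start? And where does the step lead once the saddle point is passed? A figure means nothing until its terms are named. Unless something else is named, an energy here is an electronic energy at ωB97M-V/def2-TZVP on geometries from B3LYP-D3(BJ)/def2-SVP in the gas phase, and a barrier is counted from the reactant at its lowest located minimum. The bare starting figure for this step is a 31.9 kcal/mol barrier in electronic energy above the reactant at its lowest located minimum at ωB97M-V/def2-TZVP//B3LYP-D3(BJ)/def2-SVP in the gas phase.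

Does that figure survive once the molecule is allowed to vibrate? Zero-point energy is the first term to ask about. Going from electronic energy to electronic energy with zero-point energy at B3LYP-D3(BJ)/def2-SVP in the gas phase lowers the barrier, counted from the reactant at its lowest located minimum, by 1.1 kcal/mol. On the ladder of barriers, this kind of energy gives a 30.8 kcal/mol barrier in electronic energy with zero-point energy above the reactant at its lowest located minimum at ωB97M-V/def2-TZVP//B3LYP-D3(BJ)/def2-SVP in the gas phase.

The next rung needs a definition: the enthalpy of activation is the heat content of the saddle point minus the heat content of the reactant, each with its zero-point and thermal terms included. What does that come to here? The step shows a 30.7 kcal/mol barrier in enthalpy above the reactant at its lowest located minimum at ωB97M-V/def2-TZVP//B3LYP-D3(BJ)/def2-SVP in the gas phase. Going from electronic energy to enthalpy at B3LYP-D3(BJ)/def2-SVP in the gas phase lowers the barrier, counted from the reactant at its lowest located minimum, by 1.2 kcal/mol.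

Free energy comes next, and a sceptic asks at once how the low modes are treated and which standard state applies. With every mode harmonic, the calculation arrives at a 31.0 kcal/mol barrier in free energy (harmonic, 1 atm) above the reactant at its lowest located minimum at ωB97M-V/def2-TZVP//B3LYP-D3(BJ)/def2-SVP in the gas phase. Going from electronic energy to free energy (harmonic, 1 atm) at B3LYP-D3(BJ)/def2-SVP in the gas phase moves the barrier, counted from the reactant at its lowest located minimum, by 0.9 kcal/mol, which counts as about the same. With the low modes handled after Grimme, the step has a 30.9 kcal/mol barrier in free energy (low modes after Grimme, 1 atm) above the reactant at its lowest located minimum at ωB97M-V/def2-TZVP//B3LYP-D3(BJ)/def2-SVP in the gas phase. And the standard state? The two figures for that choice are a 31.0 kcal/mol barrier in free energy (harmonic, 1 M) above the reactant at its lowest located minimum at ωB97M-V/def2-TZVP//B3LYP-D3(BJ)/def2-SVP in the gas phase and a 30.9 kcal/mol barrier in free energy (low modes after Grimme, 1 M) above the reactant at its lowest located minimum at ωB97M-V/def2-TZVP//B3LYP-D3(BJ)/def2-SVP in the gas phase.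

One question about the zero remains. The reactant has its lowest minimum, and the path has a minimum at its reactant end, and each of these can serve as a starting point. Counted from the end of the path, the step has a 31.0 kcal/mol barrier in electronic energy above the minimum at the reactant end of the path at ωB97M-V/def2-TZVP//B3LYP-D3(BJ)/def2-SVP in the gas phase.

Where does the step lead? The step has a reaction energy in electronic energy between the minima at the two ends of the path at B3LYP-D3(BJ)/def2-SVP in the gas phase that comes to -8.8 kcal/mol. It also has a reaction energy in electronic energy between the minima at the two ends of the path at ωB97M-V/def2-TZVP//B3LYP-D3(BJ)/def2-SVP in the gas phase that comes to 2.1 kcal/mol.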